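The diene `CO[C:8]1=[CH:4]C[CH:1]=[CH:9]1` is a five-membered carbon ring that holds two double bonds, C8-C4 and C1-C9, joined through the single bond C8-C9. A methoxy group sits on C8, next to the reacting end C4. The other reacting end, C1, carries only hydrogen, and one methylene group links C4 and C1 on the far side of the ring. The alkene partner `[CH2:7]=[CH:5]C=O` has its aldehyde group on C5, while C7 is an unsubstituted methylene end.

Which bonds must change to reach `CO[C:8]1=[CH:9][C@H:1]2[CH2:7][C@@H:5](C=O)[C@@H:4]1C2`? C4-C5 forms and C1-C7 forms, so the substituted end of the alkene is joined to the ring carbon beside the methoxy group. C4-C8 drops to a single bond, C9-C1 drops to a single bond, and C5-C7 drops to a single bond. C8-C9 rises to a double bond. The whole change, with labels, is `CO[C:8]1=[CH:4]C[CH:1]=[CH:9]1.O=C[CH:5]=[CH2:7]>>CO[C:8]1=[CH:9][C@@H:1]2C[C@H:4]1[C@H:5](C=O)[CH2:7]2`.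

What shape does the saddle point have? The reacting atoms form a ring of six atoms there, the approach is endo, and the aldehyde partner is s-cis. This geometry, and those of the minima on both sides, were optimised at B3LYP-D3(BJ)/def2-SVP in the gas phase.

How high does the saddle point lie at the geometry's own level? A word on conventions comes before any energy: what follows is electronic energy at B3LYP-D3(BJ)/def2-SVP in the gas phase wherever nothing else is named, with each barrier counted from the separated molecules. For this step the optimisation leads to a 4.9 kcal/mol barrier in electronic energy above the separated molecules at B3LYP-D3(BJ)/def2-SVP in the gas phase, and the product side closes with a reaction energy of -28.8 kcal/mol in electronic energy between the separate, relaxed molecules of the two sides at B3LYP-D3(BJ)/def2-SVP in the gas phase.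

What does the other small basis set give with the dispersion term kept? A single point yields a 4.9 kcal/mol barrier in electronic energy above the separated molecules at B3LYP-D3(BJ)/6-31G(d)//B3LYP-D3(BJ)/def2-SVP in the gas phase. As for the shift, set against B3LYP-D3(BJ)/def2-SVP, B3LYP-D3(BJ)/6-31G(d)//B3LYP-D3(BJ)/def2-SVP moves the barrier, counted from the separated molecules, by 0.0 kcal/mol, which counts as about the same, both in electronic energy in the gas phase.

And with that term left out? The calculation finds a 14.9 kcal/mol barrier in electronic energy above the separated molecules at B3LYP/6-31G(d)//B3LYP-D3(BJ)/def2-SVP in the gas phase, beside a reaction energy of -20.1 kcal/mol in electronic energy between the separate, relaxed molecules of the two sides at B3LYP/6-31G(d)//B3LYP-D3(BJ)/def2-SVP in the gas phase. Set against B3LYP-D3(BJ)/def2-SVP, B3LYP/6-31G(d)//B3LYP-D3(BJ)/def2-SVP raises the barrier, counted from the separated molecules, by 10.0 kcal/mol, both in electronic energy in the gas phase.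

What of the two remaining levels? One of them returns a 9.4 kcal/mol barrier in electronic energy above the separated molecules at ωB97X-D/def2-SVP//B3LYP-D3(BJ)/def2-SVP in the gas phase. Set against B3LYP-D3(BJ)/def2-SVP, ωB97X-D/def2-SVP//B3LYP-D3(BJ)/def2-SVP raises the barrier, counted from the separated molecules, by 4.5 kcal/mol, both in electronic energy in the gas phase. The other has a 12.5 kcal/mol barrier in electronic energy above the separated molecules at ωB97M-V/def2-TZVP//B3LYP-D3(BJ)/def2-SVP in the gas phase. Set against B3LYP-D3(BJ)/def2-SVP, ωB97M-V/def2-TZVP//B3LYP-D3(BJ)/def2-SVP raises the barrier, counted from the separated molecules, by 7.5 kcal/mol, both in electronic energy in the gas phase.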